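Student: What happens, bond by bond, when this pyrazole closes across its own ring, and how high is the climb?

Start with what is drawn. The reactant `Cn1[n:4][c:9](C)[cH:2][cH:8]1` is a five-membered ring with two neighbouring nitrogen atoms. One of them carries a methyl group; the other is N4, which has no substituent outside the ring. N4 is bonded to C9, and C9 carries the second methyl group. C9 is joined to C2, C2 to C8, and both C2 and C8 bear a hydrogen. C8 is bonded to the methylated nitrogen, which completes the ring. In the product `CN1[N:4]2[C:9](C)=[CH:2][C@@H:8]12` there is a link across the ring: C8-N4 forms. With the methylated nitrogen, C8 and N4 then make a ring of three atoms, and N4, C9, C2 and C8 make a ring of four atoms beside it. No bond is lost in the drawing.

What would one expect from these structures alone? A forecaster reasoned that the reactant's delocalized stabilization would have to be given up entirely. It reasoned that the product would be costly, with two small rings fused and N4 forced to be strongly pyramidal. The forecaster concluded that the step should be strongly endothermic, so that the transition state should be late. It expected the barrier to lie above that endothermicity, because the reorganization of the pi electrons should add a cost of its own. The forecaster argued that only one bond event takes place and that no separate electron shift could go ahead of it, so the path should run in one stage.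

Now to the path itself, with two conventions. On energies: unless something else is named, an energy here is an electronic energy at B3LYP-D3(BJ)/def2-SVP in the gas phase, and a barrier is counted from the minimum at the reactant end of the path. On bonds: bond orders are Wiberg bond orders in the IAO basis.

The thing to watch is the distance between C8 and N4 across the ring. At the top of the profile the calculation gives this much contact: at 17% of the stretch of the path in which the bonds change the electronic energy at B3LYP-D3(BJ)/def2-SVP in the gas phase is 117.2 kcal/mol above the minimum at the reactant end of the path, with C8-N4 at 1.92 Å (bond order 0.44). As a barrier, the calculation gives a barrier of 117.2 kcal/mol in electronic energy above the minimum at the reactant end of the path at B3LYP-D3(BJ)/def2-SVP in the gas phase. With the second functional on the same geometry it gives a barrier of 112.2 kcal/mol in electronic energy above the minimum at the reactant end of the path at ωB97M-V/def2-TZVP//B3LYP-D3(BJ)/def2-SVP in the gas phase. On the height: the blind forecast of 80.0 kcal/mol for the barrier in electronic energy above the minimum at the reactant end of the path at B3LYP-D3(BJ)/def2-SVP in the gas phase came out 37.2 kcal/mol too low.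

On where the saddle point stands: the blind forecast that the transition state would be late does not hold: judged by how far the bond changes have come, the transition state is early.

Next look at the same contact at the product end of the stretch, where the three-membered ring should be closed. There the calculation gives the following state of the molecule: at 97% of the stretch of the path in which the bonds change the electronic energy at B3LYP-D3(BJ)/def2-SVP in the gas phase is 97.7 kcal/mol above the minimum at the reactant end of the path, with C8-N4 at 1.55 Å (bond order 0.89).

What remains is how the changes are spread along the path, and here the blind forecast that the path would run in one stage holds: along the path the bonds change in one stage.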